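Bonds to make and break in `C[NH:8][CH2:2][C:9](C)(C)[O:4]N>>C[NH:8][C:9](C)(C)[CH2:2][O:4]N`: C9-N8 and C2-O4 form, C9-O4 and C2-N8 break. A class here gathers steps in which the same bonds change; in this step a carbon-nitrogen bond forms, a carbon-oxygen bond forms, a carbon-nitrogen bond breaks and a carbon-oxygen bond breaks; its fellow members are steps that start from one molecule, from two public data sets, recomputed here. Membership goes by the changing bonds and by which of them share an atom, not by what else the molecule bears; the largest member has 10 non-hydrogen atoms.

Note to self, the reactant as drawn: an open chain, neutral, all single bonds, with no ring anywhere. N8 is a secondary amine nitrogen carrying one methyl group, one hydrogen and the methylene carbon C2. C2 carries two hydrogens and is bonded to C9. C9 has no hydrogen: its four neighbours are two methyl groups, C2 and O4. O4 links C9 to a terminal amino nitrogen, which carries two hydrogens and has no label because none of its bonds changes. So the two heteroatoms start out on neighbouring carbons, N8 on the methylene end and O4 on the end with the two methyl groups. Reactant and product contain the same atoms, so this is an isomerisation of one molecule. At the saddle point the reacting atoms N8, C9, O4 and C2 form a ring of four atoms. New in the product: C9 bears N8 in place of O4, and C2 bears O4 in place of N8.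

The geometries come from B3LYP-D3(BJ)/def2-SVP; the barriers, electronic energies in the gas phase, count from the minimum at the reactant end of the path. At B3LYP/def2-SVP this step's barrier is 81.1 kcal/mol, at B3LYP-D3(BJ)/def2-SVP 81.0 kcal/mol: a move by -0.1 kcal/mol. Eight of ten of the 107 steps of its class computed alike show a move between -0.8 kcal/mol and +0.3 kcal/mol, with a median of -0.2 kcal/mol: this step lies inside that span. The class's median move is small, -0.2 kcal/mol, so it is the allowance that counts; take the barrier at B3LYP/def2-SVP of a next step computed alike and add the median of its class; the barrier at B3LYP-D3(BJ)/def2-SVP should lie within 0.6 kcal/mol of that: it held in eight of ten or more of these steps. Left as it stands, this step's 81.1 kcal/mol at B3LYP/def2-SVP lies 0.1 kcal/mol from its barrier at B3LYP-D3(BJ)/def2-SVP; the class's median added gives a sum of 80.9 kcal/mol, 0.1 kcal/mol away: within the allowance. This step belongs to the 107 steps counted.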